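A forecaster in this case saw the structures, the bonds that change, the level, the medium and what was asked, and it saw no number of the calculation. It had no energy, no distance and no bond order to lean on.

The drawn step runs `C[C:7]1(C)[CH:9]=[CH:8][C:2](c2cccc(F)c2)=[CH:5][S:3]1>>C[C:7](C)=[CH:9]/[CH:8]=[C:2](/c1cccc(F)c1)[CH:5]=[S:3]`. On the left stands a six-membered ring of S3, C5, C2, C8, C9 and C7. C7 is the saturated ring carbon and carries two methyl groups, and C2 carries a phenyl ring with a fluorine at the meta position. The ring holds two drawn double bonds, C9-C8 and C2-C5. On the right the ring is open: S3-C7 breaks. C7-C9 and C8-C2 rise to double bonds, C9-C8 and C2-C5 drop to single bonds, and S3-C5 rises to a double bond.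

The step drawn here, read from left to right, is a six-electron ring opening of a 2H-thiopyran, in which the bond from sulfur to the saturated ring carbon breaks, to an open-chain thiocarbonyl compound with a cis middle double bond.

From these structures one would expect the substituents to help the opening. The forecaster reasoned that the bond from sulfur to a fully substituted carbon would be long and weak in the reactant. It expected the two methyl groups to stabilise the new double-bond carbon at C7. The forecaster expected the fluorophenyl group on C2 to stabilise the transition state and the product through extended conjugation. Against this, the forecaster judged that a thiocarbonyl would be a poor carbon-sulfur double bond next to the strong single bond lost. It mistakenly thought the open chain would give up the conjugation of the ring, though the opening in fact extends the conjugation, which in the ring stops at the saturated C7. It expected the open form to lie above the ring and the step to be uphill. The forecaster reasoned that the transition state should therefore be late, since the bond would have to be largely broken before any stabilisation from the thiocarbonyl and the diene arrived. From this balance the forecaster inferred a value for the barrier and a value for the S3-C7 distance at the transition state.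

The calculation now takes up the same questions in turn, beginning with the energy. Unless something else is named, an energy here is a free energy (low modes after Grimme, 1 M) at ωB97M-V/def2-TZVP on geometries from B3LYP-D3(BJ)/def2-SVP in the gas phase and a barrier is counted from the reactant at its lowest located minimum. The opening of the ring costs a barrier of 30.2 kcal/mol above the reactant at its lowest located minimum, in free energy (low modes after Grimme, 1 M) at ωB97M-V/def2-TZVP//B3LYP-D3(BJ)/def2-SVP in the gas phase. The blind forecast of 29.0 kcal/mol for the barrier in free energy (low modes after Grimme, 1 M) above the reactant at its lowest located minimum at ωB97M-V/def2-TZVP//B3LYP-D3(BJ)/def2-SVP in the gas phase turned out 1.2 kcal/mol too low, which counts as a hit. The two ends of the step are separated by a reaction energy of 17.1 kcal/mol between the reactant and the product, each at its lowest located minimum, in free energy (low modes after Grimme, 1 M) at ωB97M-V/def2-TZVP//B3LYP-D3(BJ)/def2-SVP in the gas phase.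

Next comes the bond that breaks. The optimised structures have an S3-C7 distance of 1.86 Å at the reactant end of the path and an S3-C7 distance of 2.68 Å at the transition state. The forecast of 2.40 Å for S3-C7 turned out 0.28 Å too short. The path runs in one stage.

How the electrons have moved by that point is a separate question. Bond orders are Wiberg bond orders in the IAO basis and charges are IAO charges, at B3LYP-D3(BJ)/def2-SVP. The sulfur end of the breaking bond carries 0.18 e on S3 at the reactant end of the path and -0.06 e on S3 at the transition state. The carbon end carries -0.01 e on C7 at the reactant end of the path and 0.13 e on C7 at the transition state. Around the ring, the saddle point shows S3-C7 with a bond order of 0.25, S3-C5 with a bond order of 1.58 and C7-C9 with a bond order of 1.47. The chain of carbons carries on with C8-C2 with a bond order of 1.39, C9-C8 with a bond order of 1.37 and C2-C5 with a bond order of 1.31. S3-C7 has made 77% of its change in bond order. On the position along the path, the blind forecast that the transition state would be late holds: the transition state is late.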